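`O=[CH:8][NH:4]C[C:6](O)=[O:3]`

Which bonds have to be made and broken among N4, C6, C8 and O3? Take the step as drawn: `O=[CH:8][NH:4]C[C:6](O)=[O:3]>>O=[CH:8][O:3][C@:6]1(O)C[NH:4]1`. A carbon-nitrogen bond forms, a carbon-oxygen bond forms, a carbon-nitrogen bond breaks and a carbon-oxygen double bond becomes a single bond: this step and the other members of its class, steps that start from one molecule, taken from two public data sets and computed anew, share this pattern of bonds. Membership goes by the changing bonds and by which of them share an atom, not by what else the molecule bears; the largest member has 9 non-hydrogen atoms.

What do you have at the start? You have one open-chain molecule. C8 is a formyl carbon: it bears a hydrogen and a doubly bonded oxygen, and it is joined to N4. N4 bears one hydrogen and a methylene carbon. That methylene carbon is joined to C6, the carbon of a carboxylic acid, which bears a hydroxyl group and the doubly bonded O3.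

Now, what changes? N4-C6 forms, and C8-O3 forms. N4-C8 breaks. C6-O3 drops to a single bond. At the saddle point the reacting atoms form a ring of four atoms: N4, C6, O3 and C8.

And what is new in the product? It has a ring of three atoms, made up of N4, the methylene carbon and C6. C6 now bears the hydroxyl group and O3 beside its two ring bonds, O3 links C6 to the formyl carbon C8, and N4 bears its hydrogen beside its two ring bonds.

In this class one molecule passes through the saddle point; its barriers here are measured from the minimum at the reactant end of the path, at B3LYP-D3(BJ)/def2-SVP, gas phase, on that level's own geometries and harmonic frequencies. No vibration is ever at rest; what all of them keep at absolute zero is the zero-point energy, and its change enters the barrier. In electronic energy the barrier is 76.7 kcal/mol, with zero-point energy 74.9 kcal/mol: this step's correction comes to -1.8 kcal/mol. Over 104 counted steps of the class: a median correction of -1.8 kcal/mol, -3.2 kcal/mol to -0.8 kcal/mol for four in five; this step's correction lies inside that range. For a further step of the class: its electronic barrier less 1.8 kcal/mol, margin 1.4 kcal/mol: enough in at least four of five counted steps. Checked on this step itself: 74.9 kcal/mol from the rule, 74.9 kcal/mol from the calculation, a distance of 0.0 kcal/mol, inside the margin.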